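In `[CH2:1]=[CH:8][O:2][CH2:9][C:4](=[CH2:5])c1cccnc1` an oxygen atom, O2, links two unsaturated fragments. On one side it carries a vinyl group, C8 doubly bonded to the terminal methylene C1. On the other side it is bonded to the methylene C9, which is attached to C4. C4 bears a pyridyl ring, joined through a ring carbon next but one to the nitrogen, and is doubly bonded to the terminal methylene C5. The pyridyl ring therefore sits on a reacting atom that makes or loses no single bond of its own, while both carbon ends that must meet, C1 and C5, are unsubstituted.

With labels the step reads `c1cncc([C:4]([CH2:9][O:2][CH:8]=[CH2:1])=[CH2:5])c1>>c1cncc([C:4](=[CH2:9])[CH2:5][CH2:1][CH:8]=[O:2])c1`. C1-C5 forms and O2-C9 breaks. C8-O2 rises to a double bond, giving the aldehyde of `[CH2:9]=[C:4]([CH2:5][CH2:1][CH:8]=[O:2])c1cccnc1`, and C9-C4 rises to a double bond, while C1-C8 drops to a single bond and C4-C5 drops to a single bond. The pyridyl group ends on the new terminal alkene. At the saddle point the reacting atoms form a ring of six atoms, and the optimised structure has it as a chair.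

How high does this saddle point lie above the reactant? And what does that figure depend on, once the geometry is fixed? A convention is needed before any value can be quoted: unless something else is named, an energy here is an electronic energy at ωB97M-V/def2-TZVP on geometries from B3LYP-D3(BJ)/def2-SVP in the gas phase, and a barrier is counted from the reactant at its lowest located minimum. Under that convention the calculation finds a barrier in electronic energy above the reactant at its lowest located minimum at ωB97M-V/def2-TZVP//B3LYP-D3(BJ)/def2-SVP in the gas phase that comes to 30.7 kcal/mol.

The same stationary points can be re-evaluated with other functionals and basis sets: keeping the structures of the saddle point and of the minima on both sides as B3LYP-D3(BJ)/def2-SVP gave them, the barrier in electronic energy above the reactant at its lowest located minimum in the gas phase is 26.1 kcal/mol at B3LYP-D3(BJ)/def2-SVP, 24.9 kcal/mol at B3LYP-D3(BJ)/def2-TZVP, 30.8 kcal/mol at M06-2X/6-31G(d), 27.2 kcal/mol at PBE0-D3(BJ)/def2-TZVP and 30.7 kcal/mol at ωB97M-V/def2-TZVP. Each of these can be set against the level that produced the geometries. For the change of basis set alone, in electronic energy in the gas phase, the change from B3LYP-D3(BJ)/def2-SVP to B3LYP-D3(BJ)/def2-TZVP//B3LYP-D3(BJ)/def2-SVP lowers the barrier, counted from the reactant at its lowest located minimum, by 1.1 kcal/mol. With another hybrid functional, in electronic energy in the gas phase, the change from B3LYP-D3(BJ)/def2-SVP to PBE0-D3(BJ)/def2-TZVP//B3LYP-D3(BJ)/def2-SVP raises the barrier, counted from the reactant at its lowest located minimum, by 1.1 kcal/mol. For the third alternative, in electronic energy in the gas phase, the change from B3LYP-D3(BJ)/def2-SVP to M06-2X/6-31G(d)//B3LYP-D3(BJ)/def2-SVP raises the barrier, counted from the reactant at its lowest located minimum, by 4.7 kcal/mol.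

What remains is the medium, treated here by continuum models at the geometry's own level. For the first model of toluene, going from the gas phase to a conductor-like polarizable continuum model of toluene at B3LYP-D3(BJ)/def2-SVP, in electronic energy, moves the barrier, counted from the reactant at its lowest located minimum, by 0.5 kcal/mol, which counts as about the same. In the second description of that solvent, going from the gas phase to the SMD (solvation model based on density) continuum model of toluene at B3LYP-D3(BJ)/def2-SVP, in electronic energy, moves the barrier, counted from the reactant at its lowest located minimum, by 0.7 kcal/mol, which counts as about the same. Turning to acetonitrile, going from the gas phase to a conductor-like polarizable continuum model of acetonitrile at B3LYP-D3(BJ)/def2-SVP, in electronic energy, moves the barrier, counted from the reactant at its lowest located minimum, by 0.9 kcal/mol, which counts as about the same. Finally, going from the gas phase to the SMD (solvation model based on density) continuum model of acetonitrile at B3LYP-D3(BJ)/def2-SVP, in electronic energy, moves the barrier, counted from the reactant at its lowest located minimum, by 1.0 kcal/mol, which counts as about the same.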